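`CC[N+:3](=[CH2:4])[O-:1].C/[CH:6]=[N:8]/C`

Five atoms, O1, N3, C4, N8 and C6, make up the ring in which the bonds change in `CC[N+:3](=[CH2:4])[O-:1].C/[CH:6]=[N:8]/C>>CC[N:3]1[CH2:4][N:8](C)[C@@H:6](C)[O:1]1`. As drawn, from left to right, this step is a 1,3-dipolar cycloaddition of a nitrone to an imine. N3 carries the ethyl group and the formal positive charge, O1 carries the formal negative charge, and C4 is a methylene end. In the partner, C6 and N8 each bear a methyl group. Two new bonds are drawn, C4-N8 and O1-C6. C4-N3 drops to a single bond, and N8-C6 drops to a single bond. The transition state has the endo shape, with methyl as the reference group.

How high is the climb to that ring? A careful reader asks something else straight away: which energy is being quoted, and from which zero? Every figure below belongs to one saddle point, so the convention has to come before the height. Throughout, the level is ωB97M-V/def2-TZVP//B3LYP-D3(BJ)/def2-SVP in the gas phase and the energies are given in electronic energy, unless something else is named; a barrier is counted from the separated molecules. On that footing the calculation gives a barrier in electronic energy above the separated molecules at ωB97M-V/def2-TZVP//B3LYP-D3(BJ)/def2-SVP in the gas phase that comes to 16.5 kcal/mol.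

What does zero-point energy do to that figure? The step then carries a barrier in electronic energy with zero-point energy above the separated molecules at ωB97M-V/def2-TZVP//B3LYP-D3(BJ)/def2-SVP in the gas phase that comes to 18.4 kcal/mol. And what of the thermal terms? The computed step shows a barrier in enthalpy above the separated molecules at ωB97M-V/def2-TZVP//B3LYP-D3(BJ)/def2-SVP in the gas phase that comes to 17.6 kcal/mol.

The free energy of activation is the difference in free energy between the transition state and the separated molecules, the quantity from which transition-state theory derives a rate constant. How is it to be taken here? The harmonic treatment yields a barrier in free energy (harmonic, 1 atm) above the separated molecules at ωB97M-V/def2-TZVP//B3LYP-D3(BJ)/def2-SVP in the gas phase that comes to 31.0 kcal/mol. The low modes need checking next, and their separate treatment leaves a barrier in free energy (low modes after Grimme, 1 atm) above the separated molecules at ωB97M-V/def2-TZVP//B3LYP-D3(BJ)/def2-SVP in the gas phase that comes to 31.5 kcal/mol.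

One question remains: which standard state? With that choice changed, the harmonic figure becomes a barrier in free energy (harmonic, 1 M) above the separated molecules at ωB97M-V/def2-TZVP//B3LYP-D3(BJ)/def2-SVP in the gas phase that comes to 29.1 kcal/mol. The same change to the low-mode figure brings a barrier in free energy (low modes after Grimme, 1 M) above the separated molecules at ωB97M-V/def2-TZVP//B3LYP-D3(BJ)/def2-SVP in the gas phase that comes to 29.6 kcal/mol.

Where does the path end? It reaches `CC[N:3]1[CH2:4][N:8](C)[C@@H:6](C)[O:1]1`, in which N3, C4, N8, C6 and O1 make one ring. The step has a -13.8 kcal/mol reaction energy in electronic energy between the minima at the two ends of the path at B3LYP-D3(BJ)/def2-SVP in the gas phase. The step has a -19.5 kcal/mol reaction energy in electronic energy between the minima at the two ends of the path at ωB97M-V/def2-TZVP//B3LYP-D3(BJ)/def2-SVP in the gas phase.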